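Across `Fc1ccc([C:9]#[N+:3][CH2-:7])cc1.CCOC[C:1]#[CH:2]>>CCOC[C:1]1=[CH:2][C:9](c2ccc(F)cc2)=[N:3][CH2:7]1`, the bonds that have to be made are C9-C2 and C7-C1, and no bond is drawn as broken outright. As drawn, from left to right, this step is a 1,3-dipolar cycloaddition of a nitrile ylide to an alkyne. The left side holds two molecules. The first, `Fc1ccc([C:9]#[N+:3][CH2-:7])cc1`, is the nitrile ylide: C9 carries a para-fluorophenyl group and is triply bonded to N3, which bears a formal positive charge. N3 is singly bonded to C7, a methylene carbon with a formal negative charge. The second, `CCOC[C:1]#[CH:2]`, is the alkyne: C2 carries one hydrogen, and C1 carries a methylene group that leads through an ether oxygen to an ethyl group. The right side holds one molecule, `CCOC[C:1]1=[CH:2][C:9](c2ccc(F)cc2)=[N:3][CH2:7]1`, which has no formal charges. Its ring has five members, four carbons and one nitrogen. The new bond C9-C2 joins the aryl-bearing carbon of the ylide to the hydrogen-bearing carbon of the alkyne. The new bond C7-C1 joins the methylene end of the ylide to the alkyne carbon that holds the ethoxymethyl group. C2-C1, a triple bond in the alkyne, is drawn as a double bond in the product. The carbon-nitrogen triple bond of the ylide is likewise drawn as a double bond there. In the product, C1 has three carbon neighbours, and C9 has the aryl group, C2 and N3 as its neighbours. The two double bonds of the ring are linked through C9-C2. A reaction energy is the difference between the separate, relaxed molecules of the two sides; the two levels differ in how the energy is computed, not in the structures: the geometries are those of B3LYP-D3(BJ)/def2-SVP; the comparison is of electronic energies in the gas phase. At B3LYP-D3(BJ)/def2-SVP this step's reaction energy is -95.4 kcal/mol; at B3LYP-D3(BJ)/def2-TZVP it is -89.2 kcal/mol; the shift is +6.2 kcal/mol. For this class (296 counted steps), the median shift is +5.6 kcal/mol and eight of ten fall between +5.1 kcal/mol and +6.4 kcal/mol; this step, one of those counted, lies inside that span. Given a further step of the class, the estimate of the reaction energy at B3LYP-D3(BJ)/def2-TZVP is the value at B3LYP-D3(BJ)/def2-SVP plus 5.6 kcal/mol, give or take 0.8 kcal/mol, that span's farthest reach from its median; such a margin covers the move from one level to the other and says nothing of the error left at the second. Applied to this step, the rule turns -95.4 kcal/mol into -89.8 kcal/mol (plus 5.6 kcal/mol); the calculation at B3LYP-D3(BJ)/def2-TZVP has -89.2 kcal/mol, 0.6 kcal/mol away, inside the margin. With the geometries unchanged, a better level, ωB97M-V/def2-TZVP, gives this step a reaction energy of -97.8 kcal/mol.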